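The forecaster in this case could see the structures of one step, the bonds that change, the level and the medium, and it could see no number from the calculation. The reaction as drawn is `C[C:8](C)=[C:3](N)[C:2](C)(O)[OH:4]>>C[C:8](C)([OH:4])/[C:3](N)=[C:2](\C)O`. C2 carries O4, a second hydroxyl group and a methyl group. C3 bears the amino group and C8 carries two methyl groups. In this step C8-O4 forms and C2-O4 breaks, while C8-C3 drops to a single bond and C3-C2 rises to a double bond. The oxygen O4 thus moves from one end of the three-carbon unit to the other.

The forecaster pictured a hydroxyl group shifting across C2, C3 and C8 with O4 bridging the two end carbons. The forecaster reasoned that the substituents would make the step strongly polarized and easier than a bare hydroxyl migration. The remaining hydroxyl group on C2 should stabilise positive charge building there as C2-O4 stretches. The forecaster thought the amino group on C3 would push density toward C8 as the landing site for the oxygen. The migrating oxygen was thought to behave somewhat like a hydroxide held in a tight ion pair over an allyl cation. Such an ion pair should lower the barrier considerably compared with an unsubstituted case. The forecaster argued that the gas phase would offer no solvent to help separate the charges, and it judged the barrier with that limit in mind. The forecaster expected the breaking contact C2-O4 to be shorter than the forming contact C8-O4. It reasoned that C2 stood flanked by an oxygen donor while C8 would become tertiary. The transition state should lie central between reactant and product.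

Now the energies. What follows is electronic energy at ωB97M-V/def2-TZVP on geometries from B3LYP-D3(BJ)/def2-SVP in the gas phase wherever nothing else is named, with each barrier counted from the minimum at the reactant end of the path. The two ends of the path come first, and the calculation assigns the step a 3.1 kcal/mol reaction energy in electronic energy between the minima at the two ends of the path at ωB97M-V/def2-TZVP//B3LYP-D3(BJ)/def2-SVP in the gas phase. How high is the climb between them? On the geometries optimised at B3LYP-D3(BJ)/def2-SVP, the saddle point's and those of the minima on both sides, the barrier in electronic energy above the minimum at the reactant end of the path in the gas phase comes to 68.2 kcal/mol at B3LYP-D3(BJ)/def2-SVP, 72.0 kcal/mol at M06-2X/def2-TZVP and 68.4 kcal/mol at ωB97M-V/def2-TZVP. The blind forecast of 32.0 kcal/mol for the barrier in electronic energy above the minimum at the reactant end of the path at ωB97M-V/def2-TZVP//B3LYP-D3(BJ)/def2-SVP in the gas phase was 36.4 kcal/mol too low.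

What do the two carbon-oxygen contacts look like at the saddle point? For the breaking bond, the optimised structures have C2-O4 measuring 1.41 Å at the reactant end of the path and C2-O4 measuring 2.35 Å at the transition state. The forecast of 2.05 Å for C2-O4 was 0.30 Å too short. For the forming bond, they have C8-O4 measuring 2.34 Å and C8-O4 measuring 1.43 Å at the product end of the path. As to this second contact, the blind forecast of 2.20 Å for C8-O4 at the transition state was 0.14 Å too short, which counts as a hit. Set side by side, C8-O4 at the transition state, 2.34 Å, and C2-O4, 2.35 Å, are about the same.

The electronic structure of the saddle point is the next question. Bond orders are Wiberg bond orders in the IAO basis and charges are IAO charges, at B3LYP-D3(BJ)/def2-SVP. The two contacts to the oxygen carry a C8-O4 bond order of 0.27 at the transition state and a C2-O4 bond order of 0.26. The carbon chain carries a C8-C3 bond order of 1.39 and a C3-C2 bond order of 1.30. For O4 the calculation pairs a charge of -0.52 e on O4 at the reactant end of the path with a charge of -0.84 e on O4 at the transition state. For C2 the pair is a charge of 0.40 e on C2 at the reactant end of the path and a charge of 0.32 e on C2 at the transition state. For C8 it is a charge of -0.06 e on C8 at the reactant end of the path and a charge of 0.13 e on C8 at the transition state. By these charges, the forecaster's guess that positive charge would build on C2 does not hold.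

How far has each bond come by this point? C2-O4 has made 73% of its change in bond order, and C8-O4 has made 28% of its change in bond order. At the transition state, C2-O4 is further along than C8-O4. The two forming and breaking bonds have made 51% of their change in bond order on average at the transition state, with a synchronicity of 0.56 at the transition state. The path runs in one stage. The blind forecast that the transition state would be central holds: the saddle point is central.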